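Which bonds have to be made and broken, atom by atom, in `C[Si](C)(C)C/C=[C:6]1\[CH2:1][C:3](=O)[O:4]1>>C[Si](C)(C)CC=[C:6]=[CH2:1].O=[C:3]=[O:4]`?

The step drawn here, read from left to right, is a loss of carbon dioxide from a 4-alkylidene beta-lactone to an allene.

C1-C3 breaks and O4-C6 breaks. No new bond joins atoms that are apart on the left side; C1-C6 rises to a double bond, and C3-O4 rises to a double bond.

The left side is one molecule, `C[Si](C)(C)C/C=[C:6]1\[CH2:1][C:3](=O)[O:4]1`, a four-membered lactone ring made of C1, C3, O4 and C6. C1 is a methylene group with two hydrogens, bonded to C3 and C6. C3 is the carbonyl carbon of the lactone, with a doubly bonded oxygen of its own, and O4 is the ring oxygen that joins C3 to C6. C6 carries no hydrogen; outside the ring it has a double bond to a carbon with one hydrogen, and that carbon bears a methylene group with a trimethylsilyl group on it.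

The right side holds two molecules. One is carbon dioxide, `O=[C:3]=[O:4]`, made of C3, O4 and the carbonyl oxygen. The other is the allene `[CH2:1]=[C:6]=CC[Si](C)(C)C`, in which C6 is the central carbon, doubly bonded both to C1 and to the carbon that bears the trimethylsilylmethyl group.

All energies are electronic energies in the gas phase; a reaction energy is the difference between the separate, relaxed molecules of the two sides; both levels are run on one set of geometries, from B3LYP-D3(BJ)/def2-SVP.

From M06-2X/def2-TZVP to ωB97M-V/def2-TZVP this step's reaction energy goes from 0.2 kcal/mol to 1.7 kcal/mol; that is a shift of +1.5 kcal/mol.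

In this class, with 60 steps counted, the shift has a median of +1.5 kcal/mol, eight of ten from +1.3 kcal/mol to +2.1 kcal/mol; this step, one of those counted, lies inside that span.

For a further step in this class, the reaction energy at ωB97M-V/def2-TZVP is estimated as the one at M06-2X/def2-TZVP plus 1.5 kcal/mol, with a margin of 0.6 kcal/mol, as far as that span reaches from the median; what the margin covers is the shift's spread among the counted steps, not the error of either level.

Worked on this step, 0.2 kcal/mol plus 1.5 kcal/mol makes 1.7 kcal/mol: the value at ωB97M-V/def2-TZVP, to the tenth.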